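For the step `CC(=O)[C:5]1=[CH:3][C@H:1]([Si:8](C)(C)C)[CH:9]=[CH:2]1>>CC(=O)[C:5]1=[CH:2][C@@H:9]([Si:8](C)(C)C)[CH:1]=[CH:3]1`, which bonds change, how high is the barrier, and where on the path does the transition state lie?

The ring is a five-membered carbon ring. In the reactant `CC(=O)[C:5]1=[CH:3][C@H:1]([Si:8](C)(C)C)[CH:9]=[CH:2]1`, C1 is the saturated ring carbon and carries the trimethylsilyl group through Si8. Its ring neighbours are C3 and C9. C9 carries a hydrogen and is double-bonded to C2. The acetyl group sits on C5, which is double-bonded to C3 and singly bonded to C2. In the product `CC(=O)[C:5]1=[CH:2][C@@H:9]([Si:8](C)(C)C)[CH:1]=[CH:3]1`, Si8 sits on C9, C1 is double-bonded to C3, and C5, still carrying the acetyl group, is double-bonded to C2.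

Si8-C9 forms and Si8-C1 breaks. C1-C3 rises to a double bond, C2-C5 rises to a double bond, C9-C2 drops to a single bond and C5-C3 drops to a single bond. The step drawn here, read from left to right, is a [1,5]-sigmatropic shift of a silyl group around a cyclopentadiene ring.

From the structures one would expect silicon to lean across a single ring edge. The forecaster reasoned that silicon could bridge both carbons at once, so it expected an easy migration. The forecaster reasoned that the acetyl group would stay at the middle of the diene, so the two ends should differ only in the mirrored configuration at the saturated carbon. The forecaster expected a central transition state from that. The forecaster pictured one pericyclic event between adjacent carbons, and it concluded that breaking and forming should run in concert with neither leading. The path should pass through one transition state in a single smooth stage.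

The answer now runs along the path. Energies are given in electronic energy at B3LYP-D3(BJ)/def2-SVP in the gas phase, unless something else is named, and a barrier is counted from the minimum at the reactant end of the path. By bond order is meant the Wiberg bond order in the IAO basis, by charge the IAO charge. In the calculation, the atoms to look at are Si8, C1 and C9, and at 1% of the stretch of the path in which the bonds change the electronic energy at B3LYP-D3(BJ)/def2-SVP in the gas phase is 4.7 kcal/mol above the minimum at the reactant end of the path, with Si8-C9 at 2.64 Å (bond order 0.06), Si8-C1 at 1.98 Å (0.69).

How high is the barrier? The calculation gives a 13.1 kcal/mol barrier in electronic energy above the minimum at the reactant end of the path at ωB97M-V/def2-TZVP//B3LYP-D3(BJ)/def2-SVP in the gas phase. Beside it stands a 14.6 kcal/mol barrier in electronic energy above the minimum at the reactant end of the path at B3LYP-D3(BJ)/def2-SVP in the gas phase. The blind forecast of 15.0 kcal/mol for the barrier in electronic energy above the minimum at the reactant end of the path at B3LYP-D3(BJ)/def2-SVP in the gas phase came out 0.4 kcal/mol too high, which counts as a hit.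

Where does the transition state lie? The transition state lies at 50% of the stretch of the path in which the bonds change. The blind forecast that the transition state would be central holds: judged by how far the bond changes have come at the transition state, 50% on average (under 40% early, over 60% late), the transition state is central; the per cent of the stretch says where it lies on the way, which is another measure.

Do Si8-C1 and Si8-C9 change together or one after the other? The blind forecast that the two bonds would change together along the path holds: along the path Si8-C1 and Si8-C9 change together. At the transition state, Si8-C1 and Si8-C9 are about equally far along. Si8-C1 reaches half of its change at 49% of the stretch of the path in which the bonds change, and Si8-C9 reaches half of its change at 52% of that stretch. As for the shape of the profile, the blind forecast that the path would run in one stage holds: the path has a single stage.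

Beyond the saddle point, the bonds to look at are Si8-C9 and Si8-C1, and at 76% of the stretch of the path in which the bonds change the electronic energy at B3LYP-D3(BJ)/def2-SVP in the gas phase is 9.8 kcal/mol above the minimum at the reactant end of the path, with Si8-C9 at 2.04 Å (bond order 0.60), Si8-C1 at 2.44 Å (0.14). At 76% of that stretch the path is not yet at its end: the energy there lies 9.2 kcal/mol above the minimum at the product end of the path. Next comes a reaction energy in electronic energy between the minima at the two ends of the path at B3LYP-D3(BJ)/def2-SVP in the gas phase that comes to 0.6 kcal/mol.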